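`C/[C:9]([O:5][CH:3]=O)=[C:7](/C)N`

C7-C3 has to form and C3-O5 has to break in `C/[C:9]([O:5][CH:3]=O)=[C:7](/C)N>>C[C:9](=[O:5])[C:7](C)(N)[CH:3]=O`. In this step a carbon-carbon bond forms, a carbon-oxygen bond breaks, a carbon-oxygen single bond becomes a double bond and a carbon-carbon double bond becomes a single bond; the steps of its class, steps that start from one molecule, taken from a public data set and computed anew, all share this pattern of bonds between the same elements. Membership goes by the changing bonds and by which of them share an atom, not by what else the molecule bears; the largest member has 10 non-hydrogen atoms.

The starting material is the formate ester of an enol: O5 links the formyl carbon C3 to the alkene carbon C9. C9 also bears a methyl group. Its double-bond partner C7 bears a methyl group and a free amino group, so the same alkene is an enamine as well. C3 carries one hydrogen and its carbonyl oxygen. Read as a bench chemist reads it, the drawing has a formyl group passing from oxygen to carbon within one molecule. C3-O5 breaks, and C7-C3 forms at the alkene carbon that holds the nitrogen. C9-O5 rises to a double bond, and C9-C7 drops to a single bond. At the saddle point C7, C3, O5 and C9 make up a ring of four atoms. The product has a new ketone at C9, with O5 as its oxygen, and a new aldehyde at C3. C7 is now a saturated carbon with four substituents: a methyl group, the amino group, the aldehyde carbon C3 and the ketone carbon C9.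

The two barriers told here count from the minimum at the reactant end of the path; in this class one molecule passes through the saddle point; all at B3LYP-D3(BJ)/def2-SVP in the gas phase, the geometries and harmonic frequencies too. The energy that vibrations keep at absolute zero, the zero-point energy, differs between starting point and saddle point: that difference is added to the electronic barrier. With zero-point energy the barrier of this step reads 42.6 kcal/mol, in electronic energy 43.8 kcal/mol: they differ by the correction, -1.2 kcal/mol. In the 79 steps counted for this class the median correction is -2.3 kcal/mol, four in five from -3.1 kcal/mol to -1.4 kcal/mol; this step's correction lies over that range. To estimate a further step of this class, take 2.3 kcal/mol off its electronic barrier and expect to be within 0.9 kcal/mol, as for at least four in five counted steps. Checked on this step itself: 41.5 kcal/mol from the rule, 42.6 kcal/mol from the calculation, a distance of 1.1 kcal/mol, outside the margin.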